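Which ends of these two molecules should meet: that was the forecaster's first thought. The step as drawn is `CO/[CH:3]=[CH:1]/[CH:4]=[CH2:2].O=C[C:5](F)=[CH2:7]>>CO[C@@H:3]1[CH:1]=[CH:4][CH2:2][CH2:7][C@@:5]1(F)C=O`. As drawn, from left to right, this step is a Diels-Alder reaction. Partner A is `[CH2:2]=[CH:4]/[CH:1]=[CH:3]/OC`, which bears C1, C2, C3 and C4, and partner B is `[CH2:7]=[C:5](F)C=O`, which bears C5 and C7. Two bonds form, C2-C7 and C3-C5, and a six-membered ring closes. C3 carries the methoxy group, and C5 carries the fluorine and the formyl group.

The forecaster reasoned that the methoxy oxygen would push the largest share of the reactive orbital of partner A onto C2. It reasoned that the aldehyde would leave C7 the most electron-poor carbon of partner B. The forecaster concluded that C2 and C7 should make the strong contact. It expected C3-C5 to be the weaker contact because both of its carbons carry substituents. The forecaster pictured C2-C7 as well advanced, and it pictured C3-C5 as lagging behind. With one bond still long and the ring still open, the transition state should come early. The oxygen on one partner and the aldehyde on the other should let the two react readily, and the forecaster expected the fluorine on C5 to add some cost.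

What has to be known first is the geometry. How long is C2-C7 at the saddle point? The optimised structure has a C2-C7 distance of 2.00 Å at the transition state. The forecast of 2.05 Å for C2-C7 is 0.05 Å longer than the calculated value and counts as a hit. And the contact at the other end of the ring? The calculation shows a C3-C5 distance of 2.72 Å. The forecast of 2.55 Å for C3-C5 is 0.17 Å shorter than the calculated value. For scale, the path closes with a C2-C7 distance of 1.53 Å at the product end of the path and a C3-C5 distance of 1.54 Å.

A distance alone does not say how much of a bond exists, so a second measure is needed. By bond order is meant the Wiberg bond order in the IAO basis, by charge the IAO charge, at B3LYP-D3(BJ)/def2-SVP. The saddle point carries a bond order of 0.50 for C2-C7 at the transition state and a bond order of 0.14 for C3-C5. C2-C7 stands at 50% of its change in bond order, and C3-C5 stands at 15% of its change in bond order. The two forming bonds have made 32% of their change in bond order on average. The blind forecast that the transition state would be early holds: this is an early transition state.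

Is there a stop anywhere on the way? The path has a single stage. Which of the two new bonds moves sooner? Along the path C2-C7 changes before C3-C5. Does charge pass between the molecules on the way up? Partner A has given up 0.21 e of charge at the transition state, and partner B has taken up 0.21 e of charge at the transition state.

That leaves the energy, and its terms have to be fixed before any figure means anything. The setting, unless another is named: electronic energy, M06-2X/def2-TZVP//B3LYP-D3(BJ)/def2-SVP, the gas phase, with a barrier measured from the separated molecules. The path computed for this step runs through the exo saddle point, though the endo one is lower in energy. Which pair of frontier orbitals faces the narrower gap? The gap from the HOMO of partner A to the LUMO of partner B at B3LYP-D3(BJ)/def2-SVP, 3.4 eV, is smaller than the gap from the HOMO of partner B to the LUMO of partner A at B3LYP-D3(BJ)/def2-SVP, 7.2 eV. What does it cost to bend each molecule into shape? Partner A needs 15.8 kcal/mol of electronic energy to distort partner A into its transition-state shape at B3LYP-D3(BJ)/def2-SVP in the gas phase. Partner B needs 10.6 kcal/mol of electronic energy to distort partner B into its transition-state shape at B3LYP-D3(BJ)/def2-SVP in the gas phase. What comes back once the two bent molecules feel each other? The calculation arrives at an electronic interaction energy of -17.8 kcal/mol between the two distorted partners at the transition state at B3LYP-D3(BJ)/def2-SVP in the gas phase.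

And the balance of the whole step? Here the figure is a reaction energy of -39.6 kcal/mol at M06-2X/def2-TZVP//B3LYP-D3(BJ)/def2-SVP in the gas phase, in electronic energy, between the separate, relaxed molecules of the two sides. Last comes the question the forecast began from: how high is the climb? A preliminary answer is an 8.7 kcal/mol barrier at B3LYP-D3(BJ)/def2-SVP in the gas phase, in electronic energy, above the separated molecules. The figure to judge by is a 15.6 kcal/mol barrier at M06-2X/def2-TZVP//B3LYP-D3(BJ)/def2-SVP in the gas phase, in electronic energy, above the separated molecules. The blind forecast of 13.5 kcal/mol for the barrier in electronic energy above the separated molecules at M06-2X/def2-TZVP//B3LYP-D3(BJ)/def2-SVP in the gas phase lies 2.1 kcal/mol under the calculated value.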